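I start from the drawing: `CC[N+:4](=[CH2:5])[O-:3].FC(F)(F)[CH:2]=[CH2:7]>>CC[N:4]1[CH2:5][CH2:7][C@@H:2](C(F)(F)F)[O:3]1`. On the left, N4 carries an ethyl group. It is double-bonded to the methylene carbon C5 and single-bonded to O3. N4 bears the formal plus charge and O3 the formal minus. In the alkene, C2 carries the trifluoromethyl group and C7 is the bare methylene end. On the right I count a five-membered ring: N4, C5, C7, C2, O3. The ethyl group stays on N4 and the trifluoromethyl group stays on C2.

I name the changes. Two bonds form: C5-C7 and O3-C2. C5-N4 drops to a single bond, and so does C7-C2. The step drawn here, read from left to right, is a 1,3-dipolar cycloaddition of a nitrone to an alkene.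

The calculation locates an endo saddle point, and there the reacting atoms form a ring of five atoms. That saddle point and the minima on both sides were optimised at B3LYP-D3(BJ)/def2-SVP. Every other level is a single point on those geometries.

Now my questions. How high is the barrier at each level? What is the reaction energy at each? How far apart do the numbers lie from level to level?

I fix the convention: unless something else is named, an energy here is an electronic energy at B3LYP-D3(BJ)/def2-SVP in the gas phase and a barrier is counted from the separated molecules. I begin at the geometry's own level, where the step has a barrier of 4.8 kcal/mol in electronic energy above the separated molecules at B3LYP-D3(BJ)/def2-SVP in the gas phase. Now the single points, taken one by one. The saddle point carries a barrier of 11.0 kcal/mol in electronic energy above the separated molecules at B3LYP/6-31G(d)//B3LYP-D3(BJ)/def2-SVP in the gas phase. Next comes a barrier of 9.2 kcal/mol in electronic energy above the separated molecules at M06-2X/6-311+G(d,p)//B3LYP-D3(BJ)/def2-SVP in the gas phase. Beside it I write down a barrier of 11.5 kcal/mol in electronic energy above the separated molecules at M06-2X/def2-TZVP//B3LYP-D3(BJ)/def2-SVP in the gas phase. The list closes with a barrier of 12.8 kcal/mol in electronic energy above the separated molecules at ωB97X-D/def2-TZVP//B3LYP-D3(BJ)/def2-SVP in the gas phase.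

Now the product side, in the same order. The step from the two reactants to the ring has a -34.0 kcal/mol reaction energy in electronic energy between the separate, relaxed molecules of the two sides at B3LYP-D3(BJ)/def2-SVP in the gas phase. The first single point assigns it a -30.1 kcal/mol reaction energy in electronic energy between the separate, relaxed molecules of the two sides at B3LYP/6-31G(d)//B3LYP-D3(BJ)/def2-SVP in the gas phase. Next I note a -37.5 kcal/mol reaction energy in electronic energy between the separate, relaxed molecules of the two sides at M06-2X/6-311+G(d,p)//B3LYP-D3(BJ)/def2-SVP in the gas phase. Then comes a -35.6 kcal/mol reaction energy in electronic energy between the separate, relaxed molecules of the two sides at M06-2X/def2-TZVP//B3LYP-D3(BJ)/def2-SVP in the gas phase. I finish this list with a -33.4 kcal/mol reaction energy in electronic energy between the separate, relaxed molecules of the two sides at ωB97X-D/def2-TZVP//B3LYP-D3(BJ)/def2-SVP in the gas phase.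

That leaves the distance between levels. I return to the barriers and take the shifts one at a time, in the order I used above. Set against B3LYP-D3(BJ)/def2-SVP, B3LYP/6-31G(d)//B3LYP-D3(BJ)/def2-SVP raises the barrier, counted from the separated molecules, by 6.2 kcal/mol; both barriers are in electronic energy in the gas phase. I move to the next single point. Set against B3LYP-D3(BJ)/def2-SVP, M06-2X/6-311+G(d,p)//B3LYP-D3(BJ)/def2-SVP raises the barrier, counted from the separated molecules, by 4.4 kcal/mol; both barriers are in electronic energy in the gas phase. I keep going with the next basis set. Set against B3LYP-D3(BJ)/def2-SVP, M06-2X/def2-TZVP//B3LYP-D3(BJ)/def2-SVP raises the barrier, counted from the separated molecules, by 6.7 kcal/mol; both barriers are in electronic energy in the gas phase. One level remains. Set against B3LYP-D3(BJ)/def2-SVP, ωB97X-D/def2-TZVP//B3LYP-D3(BJ)/def2-SVP raises the barrier, counted from the separated molecules, by 8.0 kcal/mol; both barriers are in electronic energy in the gas phase.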